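Start with what stands in the drawing: `CCC(=O)[C:8]1=[CH:6][C@H:7](C)[C:1](=[O:4])[CH2:9]1>>CCC(=O)[C:8](/[CH:6]=[CH:7]\C)=[CH2:9].[C-:1]#[O+:4]`. The reactant is a five-membered ring holding a ketone group. Its carbonyl carbon C1 is bonded to O4 and sits between C7, which bears a methyl group, and C9, a ring methylene. C6 and C8 share the ring double bond, and C8 also bears a propanoyl group. C8 is the neighbour of C9, and C6 is the neighbour of C7.

Across the arrow, C7-C1 and C9-C1 break, C7-C6 rises to a double bond, C8-C9 rises to a double bond, C1-O4 rises to a triple bond, and C6-C8 drops to a single bond. C1 departs with O4 as carbon monoxide. The step drawn here, read from left to right, is a cheletropic loss of carbon monoxide from a cyclic ketone to a diene.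

What has to be known next is how high the saddle point lies, and a sceptic asks at once what that height is measured in and where it is measured from. Is there one barrier here, or several? How far apart do they lie?

What follows is electronic energy at ωB97M-V/def2-TZVP on geometries from B3LYP-D3(BJ)/def2-SVP in the gas phase wherever nothing else is named, with each barrier counted from the reactant at its lowest located minimum. The calculation finds a 60.4 kcal/mol barrier in electronic energy above the reactant at its lowest located minimum at ωB97M-V/def2-TZVP//B3LYP-D3(BJ)/def2-SVP in the gas phase.

What becomes of that figure once the vibrations bring in their zero-point energy? The saddle point now shows a 58.2 kcal/mol barrier in electronic energy with zero-point energy above the reactant at its lowest located minimum at ωB97M-V/def2-TZVP//B3LYP-D3(BJ)/def2-SVP in the gas phase. Enthalpy is the next thing to check. Here the step has a 58.5 kcal/mol barrier in enthalpy above the reactant at its lowest located minimum at ωB97M-V/def2-TZVP//B3LYP-D3(BJ)/def2-SVP in the gas phase. Free energy is the question after that. Next stands a 57.8 kcal/mol barrier in free energy (harmonic, 1 atm) above the reactant at its lowest located minimum at ωB97M-V/def2-TZVP//B3LYP-D3(BJ)/def2-SVP in the gas phase.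

But how are the soft vibrations handled? The treatment of low modes after Grimme gives each vibration an entropy between that of a harmonic oscillator and that of a free rotor, closer to the rotor the softer the vibration, while zero-point energy and enthalpy stay harmonic. With that treatment the step shows a 57.8 kcal/mol barrier in free energy (low modes after Grimme, 1 atm) above the reactant at its lowest located minimum at ωB97M-V/def2-TZVP//B3LYP-D3(BJ)/def2-SVP in the gas phase. What does a change of standard state do? The step then carries a 57.8 kcal/mol barrier in free energy (harmonic, 1 M) above the reactant at its lowest located minimum at ωB97M-V/def2-TZVP//B3LYP-D3(BJ)/def2-SVP in the gas phase. With both treatments applied, the figure is a 57.8 kcal/mol barrier in free energy (low modes after Grimme, 1 M) above the reactant at its lowest located minimum at ωB97M-V/def2-TZVP//B3LYP-D3(BJ)/def2-SVP in the gas phase.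

The starting point deserves the same scrutiny. So far every barrier has been counted from the reactant at its lowest located minimum, but the path itself ends at a minimum of its own on the reactant side. What is the height above that point? Here the calculation has a 59.4 kcal/mol barrier in electronic energy above the minimum at the reactant end of the path at ωB97M-V/def2-TZVP//B3LYP-D3(BJ)/def2-SVP in the gas phase.

Last, where does the step lead? Its products are the diene `C=C(/C=C\C)C(=O)CC` and carbon monoxide `[C-]#[O+]`. The step ends with a reaction energy in electronic energy between the minima at the two ends of the path at B3LYP-D3(BJ)/def2-SVP in the gas phase that comes to 30.8 kcal/mol. A second figure for that stretch is a reaction energy in electronic energy between the minima at the two ends of the path at ωB97M-V/def2-TZVP//B3LYP-D3(BJ)/def2-SVP in the gas phase that comes to 26.7 kcal/mol.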